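`Fc1ccc([CH2:11]/[CH:3]=[CH:8]\[CH:9]=[CH:10]/[CH:5]=[CH2:1])cc1`

What happens to the barrier of this hydrogen shift when the 4-fluorophenyl group on C11 is exchanged for a fluorine atom?

Let us begin with the structures as drawn. The 4-fluorophenyl member is `[CH2:1]=[CH:5]/[CH:10]=[CH:9]\[CH:8]=[CH:3]/[CH2:11]c1ccc(F)cc1` and the fluoro member is `[CH2:1]=[CH:5]/[CH:10]=[CH:9]\[CH:8]=[CH:3]/[CH2:11]F`. Each has a chain of three double bonds, with the methylene end C1 at one tip and the saturated carbon C11 at the other. C11 bears H11 in both molecules, and it also bears the group that varies. The change therefore sits directly on an atom that loses a bond. In the step, H11-C11 breaks and H11-C1 forms, while C11-C3, C8-C9 and C10-C5 rise to double bonds and C3-C8, C9-C10 and C5-C1 drop to single bonds.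

Now, what would one expect from the structures alone? The forecaster pictured C11 flattening at the transition state, with unpaired character spread over the carbons of the array. The forecaster reasoned that a group able to spread out that character should help the transition state. It expected the ring of the 4-fluorophenyl group to conjugate with the flattening C11, and the fluorine on that ring should matter little. The fluoro group on C11 was thought to offer less help. The forecaster argued that its inductive pull would make the bond being broken relatively strong, and that its lone-pair donation would be weak. The forecaster concluded that the 4-fluorophenyl member would have the lower barrier, and it guessed a figure for the gap.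

What follows is electronic energy at ωB97M-V/def2-TZVP on geometries from B3LYP-D3(BJ)/def2-SVP in the gas phase wherever nothing else is named, with each barrier counted from the reactant at its lowest located minimum. On the order of the two members, the blind forecast that the 4-fluorophenyl member would have the lower barrier holds: the barrier in electronic energy above the reactant at its lowest located minimum at ωB97M-V/def2-TZVP//B3LYP-D3(BJ)/def2-SVP in the gas phase for the 4-fluorophenyl member, 25.2 kcal/mol, is lower than that for the fluoro member, 26.5 kcal/mol. As for the size of the gap, the blind forecast of 3.0 kcal/mol for the gap by which the 4-fluorophenyl member would lie below the other, both barriers taken in electronic energy above the reactant at its lowest located minimum at ωB97M-V/def2-TZVP//B3LYP-D3(BJ)/def2-SVP in the gas phase, came out 1.7 kcal/mol too large, which counts as a hit. Read from one member to the other, the barrier in electronic energy above the reactant at its lowest located minimum at ωB97M-V/def2-TZVP//B3LYP-D3(BJ)/def2-SVP in the gas phase of the fluoro member lies 1.3 kcal/mol above that of the 4-fluorophenyl member.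

With the barriers in hand, turn to each transition state. The bond orders are of Wiberg's kind, in the IAO basis and the charges are IAO charges, at B3LYP-D3(BJ)/def2-SVP. The group sits on C11. The bond to ask about next is H11-C11, with H11-C1 beside it. At the transition state of the 4-fluorophenyl member, H11-C11 and H11-C1 are about equally far along. Likewise, at the transition state of the fluoro member, H11-C11 and H11-C1 are about equally far along. Along the path, the transition state is central in both members. Across the other measures of the reacting atoms, the two members are about the same in the mean share of their change in bond order that the two forming and breaking bonds have made, the charge on H11, the charge on C1 and the synchronicity, all at the transition state.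

Now look at the atom that carries the change: the charge on C11 at the transition state of the fluoro member, 0.10 e, is more positive than that at the transition state of the 4-fluorophenyl member, -0.19 e. At the end of the step, the reaction energy in electronic energy between the separate, relaxed molecules of the two sides at ωB97M-V/def2-TZVP//B3LYP-D3(BJ)/def2-SVP in the gas phase for the 4-fluorophenyl member, -4.7 kcal/mol, and that for the fluoro member, -4.4 kcal/mol, are about the same. Finally, for comparison with the barriers you began with, the barrier in electronic energy above the reactant at its lowest located minimum at B3LYP-D3(BJ)/def2-SVP in the gas phase for the 4-fluorophenyl member, 18.2 kcal/mol, is lower than that for the fluoro member, 20.3 kcal/mol.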